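In `COC(=O)Oc1cccc([C:4]#[N+:2][S-:7])c1` the reacting atoms form a chain: C4 is triply bonded to N2, and N2 is bonded to the terminal sulfur S7. As drawn, N2 carries a formal positive charge and S7 a formal negative charge. C4 bears a benzene ring, and that ring holds the ester group meta to C4. S7 bears no substituent. In `C[CH:6]=[CH2:5]` the double bond joins C5, a bare methylene end, to C6, which bears the methyl group and one hydrogen.

The two ends of the chain can meet the two ends of the alkene in two ways. On the substituted carbon at carbon path, C4-C6 and S7-C5 form, and the product is `COC(=O)Oc1cccc([C:4]2=[N:2][S:7][CH2:5][C@H:6]2C)c1`. On the substituted carbon at sulfur path, C4-C5 and S7-C6 form, and the product is `COC(=O)Oc1cccc([C:4]2=[N:2][S:7][C@@H:6](C)[CH2:5]2)c1`. Each product is a five-membered ring holding one nitrogen and one sulfur atom, with the aryl group on the ring carbon that is double-bonded to nitrogen. In both paths two bonds form, and C5-C6 drops to a single bond. The paths differ only in which alkene carbon goes to which end of the chain.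

The forecaster reasoned that the methyl group on C6 would polarise the occupied pi orbital of propene toward C5, and that C5 would be the more nucleophilic carbon. It judged that C4 would be the electrophilic end of the chain and S7 the nucleophilic end. The forecaster argued that this electronic match would pair C4 with C5 and S7 with C6. It thought that the aryl-bearing C4 would accept the bare methylene C5 with less trouble than the methyl-bearing C6. The forecaster expected that the substituted carbon at sulfur path would have the lower barrier.

Barriers are counted from the separated molecules; unless something else is named they are given in electronic energy, in the gas phase, at ωB97M-V/def2-TZVP//B3LYP-D3(BJ)/def2-SVP. The blind forecast that the substituted carbon at sulfur path would have the lower barrier does not hold: the barrier in electronic energy above the separated molecules at ωB97M-V/def2-TZVP//B3LYP-D3(BJ)/def2-SVP in the gas phase on the substituted carbon at carbon path, 9.5 kcal/mol, and that on the substituted carbon at sulfur path, 8.9 kcal/mol, are about the same. Stated as a gap, the barrier in electronic energy above the separated molecules at ωB97M-V/def2-TZVP//B3LYP-D3(BJ)/def2-SVP in the gas phase of the substituted carbon at sulfur path and that of the substituted carbon at carbon path lie 0.6 kcal/mol apart, which counts as about the same. The substituted carbon at sulfur path and the substituted carbon at carbon path lie too close to name a winner. The two transition states also have a second pair of barriers: the barrier in electronic energy above the separated molecules at B3LYP-D3(BJ)/def2-SVP in the gas phase on the substituted carbon at carbon path, 5.2 kcal/mol, and that on the substituted carbon at sulfur path, 4.3 kcal/mol, are about the same. Across the whole step, from the starting molecules to the two ring products, the reaction energy in electronic energy between the separate, relaxed molecules of the two sides at ωB97M-V/def2-TZVP//B3LYP-D3(BJ)/def2-SVP in the gas phase on the substituted carbon at carbon path, -53.3 kcal/mol, and that on the substituted carbon at sulfur path, -53.7 kcal/mol, are about the same.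

That leaves the transition states themselves. By bond order is meant the Wiberg bond order in the IAO basis, by charge the IAO charge, at B3LYP-D3(BJ)/def2-SVP. The transition state is early in both paths, and the two paths are about the same in the mean share of their change in bond order that the two forming bonds have made and the charge on C4, all at the transition state. Two quantities do separate the saddle points. Synchronicity is one of them: the synchronicity at the transition state of the substituted carbon at carbon path, 0.97, is larger than that at the transition state of the substituted carbon at sulfur path, 0.90. The other concerns the terminal sulfur, the atom drawn with the formal negative charge in the starting structure: the charge on S7 at the transition state of the substituted carbon at carbon path, 0.05 e, is more positive than that at the transition state of the substituted carbon at sulfur path, 0.01 e.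

Then come the two alkene carbons, with C6 as the methyl-bearing atom and C5 as the methylene end on either path. The substituted carbon at carbon path shows a charge of -0.14 e on C6 at the transition state of the substituted carbon at carbon path and a charge of -0.28 e on C5. The substituted carbon at sulfur path shows a charge of -0.10 e on C6 at the transition state of the substituted carbon at sulfur path and a charge of -0.32 e on C5.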